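Both paths start from one molecule, `O=C(C(F)(F)F)[C@:7]1(C(F)(F)F)[CH2:9][C:1](=O)[O:8]1`, and both end with two separate molecules in its place. The molecule holds a four-membered ring. That ring runs from C1 through C9 and C7 to O8 and back to C1. C1 carries the exocyclic carbonyl oxygen, C9 is a methylene carbon, and C7 bears a trifluoromethyl group and a trifluoroacetyl group. Each path breaks two of the four ring bonds, the two that lie opposite each other. The two that stay rise to double bonds.

Which pair goes? On the loss of a ketene path, `O=C(C(F)(F)F)[C@:7]1(C(F)(F)F)[CH2:9][C:1](=O)[O:8]1>>O=[C:1]=[CH2:9].O=C(C(F)(F)F)[C:7](C(F)(F)F)=[O:8]`, C9-C7 and O8-C1 break. C9-C1 rises to a double bond and C7-O8 rises to a double bond, and the products are the ketene `C=C=O` and the diketone `O=C(C(=O)C(F)(F)F)C(F)(F)F`. On the loss of carbon dioxide path, `O=C(C(F)(F)F)[C@:7]1(C(F)(F)F)[CH2:9][C:1](=O)[O:8]1>>O=[C:1]=[O:8].O=C(C(F)(F)F)[C:7](C(F)(F)F)=[CH2:9]`, C9-C1 and C7-O8 break. C9-C7 rises to a double bond and O8-C1 rises to a double bond, and the products are carbon dioxide `O=C=O` and the unsaturated ketone `C=C(C(=O)C(F)(F)F)C(F)(F)F`. The bonds that one path breaks are the bonds that the other path keeps.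

Three things are open. How far have the breaking bonds gone at each transition state? How high does each transition state stand above the shared reactant? And what separates the two transition states?

What does the saddle point on the way to the ketene look like? The optimised structure has lengths of 1.84 Å for C9-C7 and 2.28 Å for O8-C1 at the transition state of the loss of a ketene path. To follow the change in those two bonds, note that by bond order is meant the Wiberg bond order in the IAO basis, at B3LYP-D3(BJ)/def2-SVP. On average the two breaking bonds stand at 64% of their change in bond order at the transition state of the loss of a ketene path. Which of the pair has moved further? At the transition state of the loss of a ketene path, C9-C7 is less advanced than O8-C1.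

The same questions now go to the other pair of bonds. The second saddle point has lengths of 1.83 Å for C9-C1 and 2.06 Å for C7-O8 at the transition state of the loss of carbon dioxide path. On average the two breaking bonds stand at 60% of their change in bond order. Which of this pair has moved further? At the transition state of the loss of carbon dioxide path, C9-C1 is less advanced than C7-O8.

How high do the two saddle points stand? Here the energies enter, and what follows is electronic energy at ωB97M-V/def2-TZVP on geometries from B3LYP-D3(BJ)/def2-SVP in the gas phase wherever nothing else is named, with each barrier counted from the reactant at its lowest located minimum. For the two barriers, going from the loss of a ketene path to the loss of carbon dioxide path lowers the barrier in electronic energy above the reactant at its lowest located minimum at ωB97M-V/def2-TZVP//B3LYP-D3(BJ)/def2-SVP in the gas phase by 4.0 kcal/mol, from 53.2 kcal/mol to 49.2 kcal/mol. Set against each other, the loss of carbon dioxide path is favoured over the loss of a ketene path, of the paths computed.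

What distinguishes the two transition states themselves? How far have the breaking bonds moved on average at each one? The mean share of their change in bond order that the two breaking bonds have made at the transition state of the loss of a ketene path, 64%, and that at the transition state of the loss of carbon dioxide path, 60%, are about the same. Where does each saddle point stand between reactant and products? The transition state is late in both paths. How evenly do the two bond changes run on each path? The synchronicity at the transition state of the loss of a ketene path, 0.67, is smaller than that at the transition state of the loss of carbon dioxide path, 0.78.

The products differ from path to path, and the next question is how each pair stands against the reactant. The reaction energy in electronic energy between the separate, relaxed molecules of the two sides at ωB97M-V/def2-TZVP//B3LYP-D3(BJ)/def2-SVP in the gas phase on the loss of carbon dioxide path, -15.0 kcal/mol, is lower than that on the loss of a ketene path, 37.3 kcal/mol.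

One question remains: how do the barriers read on the method used for the geometries? The barrier in electronic energy above the reactant at its lowest located minimum at B3LYP-D3(BJ)/def2-SVP in the gas phase on the loss of carbon dioxide path, 42.7 kcal/mol, is lower than that on the loss of a ketene path, 52.6 kcal/mol.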